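`CC(C)(O[C:3](C)=[O:6])[CH:2]([OH:8])[CH3:4]`

What has to be made and broken at C3-C4, O6-H8, C4-C2 and O8-H8 in `CC(C)(O[C:3](C)=[O:6])[CH:2]([OH:8])[CH3:4]>>CC(C)(O[C:3](C)([OH:6])[CH3:4])[CH:2]=[O:8]`? A class here gathers steps in which the same bonds change; in this step a carbon-carbon bond forms, a hydrogen-oxygen bond forms, a carbon-carbon bond breaks, a hydrogen-oxygen bond breaks, a carbon-oxygen single bond becomes a double bond and a carbon-oxygen double bond becomes a single bond; its fellow members are steps that start from one molecule, from two public data sets, recomputed here. Membership goes by the changing bonds and by which of them share an atom, not by what else the molecule bears; the largest member has 10 non-hydrogen atoms.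

Let us take the reactant atom by atom. It is a neutral ester of acetic acid with a free hydroxyl group further along the chain. C3 is the carbonyl carbon of the ester group: it carries a methyl group, the double bond to O6 and a single bond to the ester oxygen. That ester oxygen stands on a carbon with two methyl groups, and this dimethyl carbon is bonded to C2. The chain from C3 to C2 therefore has two atoms between its ends. C2 is a secondary alcohol carbon: it carries one hydrogen, the methyl carbon C4 and the hydroxyl oxygen O8, and O8 carries H8.

Now the changes. Two bonds form, C3-C4 and O6-H8, and two break, C4-C2 and O8-H8. C2-O8 rises to a double bond, and C3-O6 drops to a single bond. At the saddle point C2, C3, C4, O6, H8 and O8 form a ring of six atoms.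

The product is a neutral isomer of the reactant. C3 is now a hemiketal carbon, bearing two methyl groups, a hydroxyl group and the former ester oxygen, and C2 is now an aldehyde carbon, bearing one hydrogen and the dimethyl carbon.

B3LYP-D3(BJ)/def2-SVP for energies, geometries and harmonic frequencies alike, an ideal gas at 298.15 K and 1 atm; in this class one molecule passes through the saddle point, and barriers count from the minimum at the reactant end of the path. From electronic to Gibbs free energy a barrier adds three changes: zero-point energy, thermal enthalpy, and entropy times minus the temperature. This step's barrier is 75.5 kcal/mol in electronic energy and 72.5 kcal/mol in free energy: a correction of -3.0 kcal/mol. 162 steps of the class are counted: their median correction is -2.6 kcal/mol, and four of five run from -4.0 kcal/mol to -1.5 kcal/mol; this step's correction lies inside that range. With only the electronic barrier of a further step in hand: take off 2.6 kcal/mol, keep 1.4 kcal/mol as margin; at least four of five counted steps lay inside. On this step the rule predicts 72.9 kcal/mol, the calculation finds 72.5 kcal/mol, 0.4 kcal/mol away, inside the margin.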